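Let us look together at what is drawn, with nothing changed so far. You have two molecules. One is `C=CO`, with labels `[OH:1][CH:7]=[CH2:9]`: a double bond joins C7 to the methylene carbon C9, and C7 also bears H7 and a hydroxyl group, O1 with H1 on it. The other is `[H]/N=C/N`, with labels `[H]/[N:3]=[CH:6]/[NH2:10]`: a single carbon, C6, doubly bonded to the imine nitrogen N3 and singly bonded to the amino nitrogen N10.

One atom, one label, from the first structure to the last: that is our bookkeeping. Among like atoms of a molecule the calculations do not say which one carries a label on. From the first structure to the last, by the labels: C9-C6, C7-N10, C6-H7 and N3-H1 are there at the end and were not at the start; C6-N10, C7-H7 and O1-H1 were there at the start and are not at the end.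

What does that leave for you to ask? Which of these changes belongs to which step? What does each saddle point look like, and how high does it lie?

Take the first step. In step 1 C9-C6 and C7-N10 form and C6-N10 breaks. What molecule does that give? It gives `[H]/N=C/CC(N)O`, with labels `[H]/[N:3]=[CH:6]/[CH2:9][CH:7]([OH:1])[NH2:10]`. Walk along it: N3 is doubly bonded to C6, C6 is bonded to C9, C9 to C7, and C7 bears H7, the hydroxyl group with O1 and H1, and the amino nitrogen N10. Now hold it against the two reactants. The methylene carbon C9 is bonded to C6, and the two molecules have become one. The amino nitrogen N10 sits on C7, next to the hydroxyl group, and in the product it is no longer bonded to C6. C7-C9 drops to a single bond. C6 keeps its double bond to N3. The drawn product has no ring; it is an open chain. Which atoms take part? C9, C6, N10 and C7: at the saddle point the reacting atoms form a ring of four atoms.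

How high is that saddle point? You need the conventions in front of any number.

What is given here are electronic energies, without zero-point or thermal corrections, at B3LYP-D3/TZVP in the gas phase, and a barrier counts from the side before its step, each molecule optimised on its own. The energies are the RGD1 data set's own, at B3LYP-D3/TZVP; the set tied each saddle point to its reaction by a trained classifier and reports no path followed from any of them at a DFT level; bond orders and charges are ours, at B3LYP-D3(BJ)/def2-SVP on its geometries.

With that said, the calculation finds a barrier of 53.5 kcal/mol for step 1. The way back has a reverse barrier of 69.9 kcal/mol for step 1. The step itself comes with a reaction energy of -16.4 kcal/mol for step 1.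

What does the ring of four look like? The optimised structure has C9-C6 at 1.82 Å and C7-N10 at 1.92 Å and C6-N10 at 1.51 Å at the saddle point of step 1. Lengths are one reading; for another you need one convention: the charges are IAO charges and the bond orders are of Wiberg's kind, in the IAO basis, at B3LYP-D3(BJ)/def2-SVP on the data set's geometries. For the two forming bonds you find a bond order of 0.60 for C9-C6 at the saddle point of step 1 and a bond order of 0.47 for C7-N10. Beside them stand a bond order of 0.89 for C6-N10 and a bond order of 1.16 for C7-C9.

Now the second step, which has one reactant, `[H]/[N:3]=[CH:6]/[CH2:9][CH:7]([NH2:10])[OH:1]`. Look at what is drawn there: H7 on C7, H1 on O1, and at the other end of the methylene bridge the double bond from C6 to N3. In step 2 C6-H7 and N3-H1 form and C7-H7 and O1-H1 break. The product is `NCCC(N)=O`, with labels `[NH2:3][CH2:6][CH2:9][C:7](=[O:1])[NH2:10]`. Walk along it too: the amine nitrogen N3, then C6, then C9, then the carbonyl carbon C7 with O1 and N10 on it. What has changed? C6 carries the former H7 and N3 carries the former H1. C6-N3 drops to a single bond, and the imine end has become a primary amine on a methylene carbon. At the other end, C7-O1 rises to a double bond. With N10 on C7, that end is an amide. Which atoms take part this time? C7, H7, C6, N3, H1 and O1: at the saddle point the reacting atoms form a ring of six atoms.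

And the barrier? Here the computed result is a barrier of 49.0 kcal/mol for step 2. The reverse direction has a reverse barrier of 73.3 kcal/mol for step 2. The step comes with a reaction energy of -24.2 kcal/mol for step 2.

In the picture of the six-atom ring you see C6-H7 at 1.80 Å and N3-H1 at 1.05 Å and C7-H7 at 1.34 Å and O1-H1 at 1.77 Å at the saddle point of step 2. The two forming bonds have a bond order of 0.25 for C6-H7 and a bond order of 0.77 for N3-H1. The two breaking bonds have a bond order of 0.57 for C7-H7 and a bond order of 0.12 for O1-H1. The two bonds that only change their order show a bond order of 1.34 for C7-O1 and a bond order of 1.48 for C6-N3.

That brings you to the last structure, and to this road as a whole.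

Each step is an entry of its own in the data set; we have joined them: one entry's product is the next entry's reactant, and its energies in the two entries agree within 0.05 kcal/mol. Whether a molecule would take this road, the numbers do not say.

On the last side: this chain ends 40.6 kcal/mol below the starting molecules. On the crest: the highest point of this chain is the saddle point of step 1, 53.5 kcal/mol above the starting molecules. On the two steps side by side: judged by electronic energy, step 1 is the slowest step of this chain: its barrier, 53.5 kcal/mol, is the largest, and it is also the largest rise to any later saddle point. And for the second step: the product of step 1 lies 16.4 kcal/mol below the starting molecules; step 2's barrier is 49.0 kcal/mol; so its saddle point lies 32.6 kcal/mol above the starting molecules.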